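Start with the groups on the reacting atoms, as you can read them in this reaction: `CCC[C:2]#[N+:4][S-:5].COC(=O)[C:6]#[C:1]C(F)(F)F>>CCC[c:2]1[n:4][s:5][c:1](C(F)(F)F)[c:6]1C(=O)OC`. The step drawn here, read from left to right, is a 1,3-dipolar cycloaddition of a nitrile sulfide to an alkyne.

What sits at each reacting atom? In the nitrile sulfide, C2 carries a propyl chain and is triply bonded to N4. N4 bears the formal positive charge and is bonded to S5, which bears the formal negative charge. And the partner? It is an alkyne with a methyl ester group on C6 and a trifluoromethyl group on C1, and neither alkyne carbon carries a hydrogen.

What do you find on the right-hand side? There is one molecule with no formal charges, an isothiazole: a five-membered ring of one sulfur, one nitrogen and three carbons.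

Which bonds are new? Two bonds form. C2-C6 joins the carbon with the propyl chain to the alkyne carbon with the ester group. S5-C1 joins the sulfur to the alkyne carbon with the trifluoromethyl group.

Which bonds are gone? None: every pair of atoms bonded on the left is still bonded on the right. C2-N4 and C6-C1, each drawn triple on the left, are ring bonds on the right.

What are the neighbours of the ester group in the product? Its ring carbon, C6, is bonded to C2 with the propyl chain on one side and to C1 with the trifluoromethyl group on the other. S5 is bonded to N4 and C1.

Each reaction energy is taken between the separate, relaxed molecules of the two sides; all energies are electronic energies in the gas phase; only the level of the energy changes: the geometries are those of B3LYP-D3(BJ)/def2-SVP. The reaction energy of this step is -86.8 kcal/mol at M06-2X/def2-TZVP, -93.0 kcal/mol at ωB97M-V/def2-TZVP: a shift of -6.2 kcal/mol. For this class (396 counted steps), shifts run from -7.8 kcal/mol to -5.9 kcal/mol in eight cases of ten, with a median of -6.8 kcal/mol; this step is among those counted and lies inside that span. For a further step in this class, the reaction energy at ωB97M-V/def2-TZVP is estimated as the one at M06-2X/def2-TZVP less 6.8 kcal/mol, usually to within 1.0 kcal/mol (how far the span above reaches from its median); that margin is on the change of level alone. On this step: -86.8 kcal/mol less 6.8 kcal/mol gives -93.6 kcal/mol; at ωB97M-V/def2-TZVP the calculation gives -93.0 kcal/mol, a gap of 0.6 kcal/mol, inside the margin.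

How often such an estimate holds was counted on some computed cases of the class; for further cases it may hold less often.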